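`COC(=O)[C:9]1=[C:4](C)[CH2:2][S@@:7](=O)[O:1][CH2:5]1>>COC(=O)[C:9]([C:4](C)=[CH2:2])=[CH2:5].O=[S:7]=[O:1]`

`CC(=O)N(C)[C:9]1=[C:4](C)[CH2:2][S@:7](=O)[O:1][CH2:5]1>>CC(=O)N(C)[C:9]([C:4](C)=[CH2:2])=[CH2:5].O=[S:7]=[O:1]`

The two reactions shown share their class: either one, taken from left to right as drawn, is a retro-hetero-Diels-Alder loss of sulfur dioxide from a sultine to a diene.

Notes to self. The methoxycarbonyl member and the acetyl(methyl)amino member share the same ring on the left: six atoms in the order C9, C4, C2, S7, O1, C5, with a methyl group on C4 and an exocyclic oxygen on S7. The left-hand side of each reaction is that sultine, one molecule. The right-hand side is two molecules: an open-chain diene and sulfur dioxide, with O1 and the exocyclic oxygen both on S7. C2-S7 and C5-O1 are gone, and the ring is open. C2-C4 rises to a double bond, C9-C5 rises to a double bond, and O1-S7 rises to a double bond. C4-C9 drops to a single bond. The diene chain runs C2, C4, C9, C5, with methylene ends at C2 and C5. The one changed group is on C9. In the methoxycarbonyl member it is joined through its carbonyl carbon, and in the acetyl(methyl)amino member through its nitrogen. On both sides it stands directly on C9, an atom whose own bonds change, and next to C5 and C4. On the left C9 is a ring carbon; on the right it is an inner carbon of the diene.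

Both reaction energies are defined alike: the difference between the separate, relaxed molecules of the two sides, with the left-hand side subtracted; what is compared throughout is the electronic reaction energy in the gas phase; the four numbers rest on the structures optimised at B3LYP-D3(BJ)/def2-SVP; reaction energies are ranked with their signs, the more negative being the lower, and not ranked at 1.0 kcal/mol or less apart.

For the reaction energy at B3LYP-D3(BJ)/def2-SVP the calculation returns 16.9 kcal/mol for the methoxycarbonyl member and 18.1 kcal/mol for the acetyl(methyl)amino member, so that the methoxycarbonyl member lies 1.2 kcal/mol lower.

The reaction energies at ωB97M-V/def2-TZVP are 9.9 kcal/mol (the methoxycarbonyl member) and 10.8 kcal/mol (the acetyl(methyl)amino member), 0.9 kcal/mol from each other: no lower member is named.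

On paper, the acetyl(methyl)amino member's reaction forwards and the methoxycarbonyl member's backwards add up to an exchange, whose energy is the acetyl(methyl)amino member's reaction energy less the methoxycarbonyl member's.

The step from B3LYP-D3(BJ)/def2-SVP to ωB97M-V/def2-TZVP changes the reaction energy of the methoxycarbonyl member by -7.0 kcal/mol and that of the acetyl(methyl)amino member by -7.3 kcal/mol: the difference goes from +1.2 kcal/mol to +0.9 kcal/mol, a change of 0.3 kcal/mol.

For 306 counted pairs from 266 reactions of the class, by size, reaction energies shift by 5.8 kcal/mol in the median and differences change by 0.4 kcal/mol; eight in ten differences change by no more than 1.4 kcal/mol; a lower member is named at B3LYP-D3(BJ)/def2-SVP in 159 pairs; at ωB97M-V/def2-TZVP that member stays lower in 123, gives way in none, and the call is too close in 36; the pairs counted for the class include this pair.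

For one more pair from the class, take the difference at ωB97M-V/def2-TZVP to be its value at B3LYP-D3(BJ)/def2-SVP: within 1.4 kcal/mol of that value eight times out of ten; the ranking is kept in 123 of 159 ranked pairs; for a single reaction energy the median shift is 5.8 kcal/mol: at least twice a difference's 0.4 kcal/mol; the counts compare one setting with the other and give no verdict on either level.

In this pair the difference changes by 0.3 kcal/mol, within the rule's 1.4 kcal/mol; the methoxycarbonyl member lies lower at B3LYP-D3(BJ)/def2-SVP, while at ωB97M-V/def2-TZVP no lower member can be named.

How often such an estimate holds was counted on some computed cases of the class; for further cases it may hold less often.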